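`N[CH2:6][C@H:9](N)[CH:4]=O`

Amino groups on C6 and on C9, and an aldehyde carbon, C4, bonded to C9: that is what sits at the reacting atoms of `N[CH2:6][C@H:9](N)[CH:4]=O>>N/[CH:6]=[CH:9]\N.O=[CH2:4]`. What changes in this step is this: a carbon-hydrogen bond forms, a carbon-carbon bond breaks, a carbon-hydrogen bond breaks and a carbon-carbon single bond becomes a double bond; the class of this step holds steps that start from one molecule, taken from two public data sets and computed anew, that share one pattern of such changes with it. Of a structure only the changing bonds, and which of them have an atom in common, decide on membership; 10 non-hydrogen atoms is the largest member's size.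

The reactant `N[CH2:6][C@H:9](N)[CH:4]=O` is a diamino aldehyde on a three-carbon chain, a single molecule that ends up as two. Reading along the chain: C6 is a methylene carbon, and one of its two hydrogens is H6. C9 is the stereocentre as drawn, with one hydrogen, and it links C6 to C4. C4 bears one hydrogen and a doubly bonded oxygen. Worth keeping straight for later: the hydrogen that changes partners starts on C6, a carbon with no direct bond to C4. C6-H6 breaks and C4-H6 forms, C9-C4 breaks, and C9-C6 rises to a double bond, all in the same step. At the saddle point H6, C6, C9 and C4 make up the ring of four atoms. New in the products: `N/[CH:6]=[CH:9]\N`, a diaminoethene drawn cis, where C6 and C9 each bear one hydrogen and an amino group on the new double bond; and formaldehyde, `[CH2:4]=O`, where C4 now bears two hydrogens and the oxygen.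

The geometries come from B3LYP-D3(BJ)/def2-SVP; the barriers, electronic energies in the gas phase, count from the minimum at the reactant end of the path. This step's barrier is 56.6 kcal/mol at M06-2X/def2-TZVP and 56.1 kcal/mol at ωB97M-V/def2-TZVP: it moves by -0.5 kcal/mol. The class's own record, 309 steps computed alike: a median move of +0.2 kcal/mol, eight of ten from -1.6 kcal/mol to +1.3 kcal/mol: this step lies inside that span. The class's median move is small, +0.2 kcal/mol, so it is the allowance that counts; for a next step computed alike expect the barrier at ωB97M-V/def2-TZVP within 1.8 kcal/mol of its barrier at M06-2X/def2-TZVP plus the class's median: eight of ten or more of the counted steps lay inside. For this step the sum of 56.6 kcal/mol and the median is 56.8 kcal/mol; the barrier at ωB97M-V/def2-TZVP is 56.1 kcal/mol, 0.7 kcal/mol away, within the allowance; without the median the distance is 0.5 kcal/mol; on this step the median added makes the miss larger, not smaller. This step is one of the 309 steps counted.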